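`[CuH:1]<-1(<-[CH2:2]=[CH:4]1[C@@H](c1ccc(-c2ccc(cc2)F)cc1)n1cncc1)<-[C]1N(C)C(C)=C(C)N1C`

Next to the metal we find a hydrogen, H1, and the alkene carbons C2 and C4, held side-on. Let us put the whole step on the board: `[CuH:1]<-1(<-[CH2:2]=[CH:4]1[C@@H](c1ccc(-c2ccc(cc2)F)cc1)n1cncc1)<-[C]1N(C)C(C)=C(C)N1C>>[Cu:1]([CH2:2][CH2:4][C@@H](c1ccc(cc1)-c1ccc(cc1)F)n1cncc1)<-[C]1N(C)C(C)=C(C)N1C`. In the starting complex Cu1 bears a tetramethyl imidazolylidene carbene. Reading along the alkene, C2 is the end carbon with two hydrogens of its own, and C4 carries one hydrogen and a stereocentre. That stereocentre holds a hydrogen, a five-membered aromatic ring with two nitrogens, joined through nitrogen, and two linked benzene rings that end in fluorine. At the end of the drawing, C2 and C4 are each joined to two hydrogens, and Cu1 is singly bonded to C2. In kind, the step is an insertion of an alkene into a copper-hydrogen bond that leaves copper on the end carbon. In the drawing C4-H1 forms while Cu1-H1 and Cu1-C4 break. A neural network potential named OrbMol v2 provided the coordinates and energies; the potential was trained to reproduce ωB97M-V/def2-TZVPD, and geometries and energies carry a correction from a small network, which learned at that level from related steps but from none that leave copper on the end carbon.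

Now we put to the drawing what it leaves open. Which end of the alkene takes H1, and who decided that? The drawing fixed the direction of addition, the calculation did not find it, and the direction that puts Cu1 on C4 is not covered here. Does any other part of the molecule get a turn at the copper hydride? No other reactive group of the molecule was tested. Which electronic state do we stay on throughout? The complex was treated as a singlet at all three points.

Next we follow the atoms up the climb. What happens to the link that H1 is leaving? In the starting form Cu1-H1 is 1.57 Å, at the top of the barrier 1.62 Å. Does the metal keep its hold on C4 at this stage? In the starting form Cu1-C4 is 2.02 Å, at the top of the barrier 2.04 Å. What about the link between the alkene carbons? In the starting form C4-C2 is 1.38 Å, at the top of the barrier 1.44 Å. Has the new link taken shape at the saddle? C4-H1 is 1.60 Å at the top of the barrier. And what can we say of the geometry once the step is over? No bond lengths are given for the end, as too few were checked.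

Last, we write up the energies. What does the step cost, and on what scale? Values are gas-phase electronic energy, measured from the starting minimum. We face a climb of 15.1 kcal/mol to the saddle point. The barrier comes from one starting conformer. Where does the final form sit? The end lies 21.9 kcal/mol below the start. Seen from that final form, the same saddle presents a barrier of 37.0 kcal/mol for the way back. What do these values leave aside? Zero-point energy is not part of the electronic energies, and a hydrogen moves in this step.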